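`COC(C[N+:3]([B-:5](F)(F)[CH2:1][CH:2]=[CH2:8])=[CH2:7])OC`

The bonds at stake are C8-C7, to be made, and C1-B5, to be broken, in `COC(C[N+:3]([B-:5](F)(F)[CH2:1][CH:2]=[CH2:8])=[CH2:7])OC>>COC(C[N:3]([B:5](F)F)[CH2:7][CH2:8][CH:2]=[CH2:1])OC`. As drawn, from left to right, this step is a transfer of the allyl group from boron to the imine carbon within the adduct of an allylborane with an imine, over a ring of six, giving an aminoborane. The reactant is a single molecule with two formal charges, plus on N3 and minus on B5. N3 is an iminium nitrogen, double-bonded to C7, and C7 is a bare methylene end with no substituent. N3 also bears a dimethoxyethyl group, whose acetal carbon stands one atom away from the nitrogen's methylene link. B5 carries two fluorines, and the allyl chain is attached to it through C1. Along that chain C1 is the methylene next to boron, C2 is the middle carbon, and C8 is the methylene end of the double bond C8-C2. The product is again a single molecule, an aminoborane with no formal charges. C8-C7 is its new bond, joining the two methylene ends, and C1-B5 is lost, which leaves B5 three-coordinate. N3-C7 drops to a single bond. C8-C2 drops to a single bond as well, and C2-C1 rises to a double bond. N3 now bears a homoallyl chain running C7, C8, C2, C1, with C1 as the methylene end of the alkene and the allyl chain attached through the carbon that was its alkene end. Throughout this class one molecule becomes another; both reaction energies are differences between the reactant and the product, each at its lowest located minimum, product side less reactant side; the geometries, the harmonic frequencies and the energies all come from one level, B3LYP-D3(BJ)/def2-SVP in the gas phase; free energies are for ideal gases at 298.15 K, each species at 1 atm; the entropy term of a correction is minus that temperature times the change of entropy, so a loss of entropy gives it a plus sign. The electronic reaction energy of this step, -23.2 kcal/mol, becomes -21.9 kcal/mol in free energy: the correction amounts to +1.3 kcal/mol. The correction splits into +1.7 kcal/mol from zero-point energy and thermal enthalpy and -0.4 kcal/mol from the entropy term. Class aside, over 17,607 computed steps in which one molecule becomes another, none larger than 26 non-hydrogen atoms, +0.1 kcal/mol is the median correction, and from -1.6 kcal/mol to +3.1 kcal/mol lie four in five; for a step whose class is not counted, that gives the rule by the count of molecules: the electronic reaction energy as it stands, margin 3.0 kcal/mol. For the 192 steps counted in this class alone the correction has a median of +1.5 kcal/mol and spans +0.5 kcal/mol to +2.6 kcal/mol in four cases of five; the step told here stands inside that range. For a further step of the class: add 1.5 kcal/mol to its electronic reaction energy to obtain the one in free energy; margin 1.1 kcal/mol, that range's farthest reach from its median, which covers at least four in five of the counted steps; a margin here is on the correction alone, not on the reaction energy's own accuracy; the class's margin, 1.1 kcal/mol, is more than half of its median correction's 1.5 kcal/mol: the class's rule tells the sign of the correction rather than its size. This step by the count of molecules: -23.2 kcal/mol unchanged, against -21.9 kcal/mol from the calculation, a gap of 1.3 kcal/mol, inside the count's margin of 3.0 kcal/mol. With the class known, -23.2 kcal/mol plus 1.5 kcal/mol comes to -21.7 kcal/mol, which leaves 0.2 kcal/mol to the computed -21.9 kcal/mol, inside the class's margin of 1.1 kcal/mol; the nearer estimate is the class's.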